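Both paths begin from the same two molecules, and a careful reader starts by asking what the drawings alone can settle. One molecule is `C=C[C:7](C(=O)OC)=[N+:9]=[N-:3]`: C7 carries a vinyl group and an ester group and is bonded to N9, which is bonded to N3. The other is `COCC[C:8]#[CH:2]`, with a triple bond C2-C8, a methoxyethyl chain on C8 and a hydrogen on C2. The end atoms of the chain, C7 and N3, each have to bond to one end of that triple bond, and there are two ways to do it. On the substituted carbon at nitrogen path, C7-C2 and N3-C8 form: `C=C[C:7](C(=O)OC)=[N+:9]=[N-:3].COCC[C:8]#[CH:2]>>C=C[C@:7]1(C(=O)OC)[N:9]=[N:3][C:8](CCOC)=[CH:2]1`. On the substituted carbon at carbon path, C7-C8 and N3-C2 form: `C=C[C:7](C(=O)OC)=[N+:9]=[N-:3].COCC[C:8]#[CH:2]>>C=C[C@@:7]1(C(=O)OC)[N:9]=[N:3][CH:2]=[C:8]1CCOC`. Each product has a ring of five atoms, and in each C7-N9 drops to a single bond and C2-C8 to a double bond. What differs is the neighbour of C8 in the ring: N3 in one product, C7 in the other.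

The drawings settle nothing further, and three questions stay open. How far have the new bonds come at each transition state? How high is each barrier? Is there any gap between the two paths?

Before any energy is worth asking about, the geometry has to be known. Two measures are needed at each saddle point, and for the second of them the bond orders are of Wiberg's kind, in the IAO basis, at B3LYP-D3(BJ)/def2-SVP. Take the substituted carbon at nitrogen path, where the reacting atoms form a ring of five atoms and the carbonyl group on C7 is s-trans. Its saddle point has lengths of 2.22 Å for C7-C2 and 2.20 Å for N3-C8 at the transition state of the substituted carbon at nitrogen path. On average the two forming bonds stand at 29% of their change in bond order. The substituted carbon at carbon path has a ring of five reacting atoms as well, and its carbonyl group on C7 is also s-trans. Its saddle point shows lengths of 2.33 Å for C7-C8 and 2.09 Å for N3-C2 at the transition state of the substituted carbon at carbon path. On average the two forming bonds stand at 30% of their change in bond order.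

Energies can come next, once their terms are plain: unless the sentence names something else, read every energy as electronic energy at ωB97M-V/def2-TZVP on geometries from B3LYP-D3(BJ)/def2-SVP in the gas phase and every barrier as measured from the separated molecules. How high, then, is each barrier? In the calculation, the barrier in electronic energy above the separated molecules at ωB97M-V/def2-TZVP//B3LYP-D3(BJ)/def2-SVP in the gas phase on the substituted carbon at nitrogen path, 21.2 kcal/mol, and that on the substituted carbon at carbon path, 21.2 kcal/mol, are about the same. Does any gap remain between them? The barrier in electronic energy above the separated molecules at ωB97M-V/def2-TZVP//B3LYP-D3(BJ)/def2-SVP in the gas phase of the substituted carbon at carbon path and that of the substituted carbon at nitrogen path lie 0.0 kcal/mol apart, which counts as about the same. What may be said of the two paths at this point? The substituted carbon at carbon path and the substituted carbon at nitrogen path lie too close to name a winner.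

A sceptic still wants to know what separates the two saddle points, one question at a time. Has one path made a different share of its bonding? Here the mean share of their change in bond order that the two forming bonds have made at the transition state of the substituted carbon at nitrogen path, 29%, and that at the transition state of the substituted carbon at carbon path, 30%, are about the same. How evenly do the two forming bonds move on each path? The computed answer is that the synchronicity at the transition state of the substituted carbon at nitrogen path, 0.97, is larger than that at the transition state of the substituted carbon at carbon path, 0.90. And where along the path do these structures stand? The transition state is early in both paths.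

The two products are different rings, and that leaves the question of how they compare in energy. For the two sides of each reaction, the reaction energy in electronic energy between the separate, relaxed molecules of the two sides at ωB97M-V/def2-TZVP//B3LYP-D3(BJ)/def2-SVP in the gas phase on the substituted carbon at carbon path, -43.5 kcal/mol, is lower than that on the substituted carbon at nitrogen path, -42.3 kcal/mol. One check remains: the same saddle points at the level of the geometries. There the barrier in electronic energy above the separated molecules at B3LYP-D3(BJ)/def2-SVP in the gas phase on the substituted carbon at carbon path, 14.6 kcal/mol, is lower than that on the substituted carbon at nitrogen path, 16.1 kcal/mol.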